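Question: how does the transfer of two hydrogen atoms in `[BH3-:4][NH3+:7].c1ccc(/[CH:9]=[N:8]/c2ccoc2)cc1>>[BH2:4][NH2:7].c1ccc([CH2:9][NH:8]c2ccoc2)cc1` proceed, what does its transition state look like, and how high is its barrier?

Begin with the drawn structures. Partner A is `[BH3-:4][NH3+:7]`, which bears H4, H7, B4 and N7, and partner B is `[CH:9](=[N:8]\c1ccoc1)/c1ccccc1`, which bears N8 and C9. In partner A the boron atom B4 carries a formal negative charge and the nitrogen atom N7 a formal positive one; H4 sits on B4 and H7 on N7. In partner B the carbon C9 is doubly bonded to N8, C9 carries a phenyl ring and N8 carries a furyl ring. Going to the products, H4-C9 forms and H7-N8 forms, while B4-H4 breaks and H7-N7 breaks. The two products are `BN` and `c1ccc(CNc2ccoc2)cc1`.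

What would one expect from the structures alone? The forecaster reasoned that the hydrogen on boron is hydridic and would go to the electrophilic imine carbon. It reasoned that the hydrogen on nitrogen is protic and would go to the basic imine nitrogen, so that the two transfers should support each other. The forecaster thought that the furyl group would temper the basicity of N8, so that the proton transfer should be the less advanced of the two. It reasoned further that the bond from boron to hydrogen is the weaker and more polarizable one, so that the hydride should be further along than the proton at the saddle point. The new bond to carbon was expected to be roughly midway in its formation, with the proton expected to stay largely on its donor nitrogen. For the height of the climb, the forecaster argued that a cyclic arrangement would avoid charge separation, while the reduced basicity of N8 should push the value upward.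

Now the geometry of the saddle point. The optimised structure has 1.37 Å for H7-N8 and 1.42 Å for H4-C9 and 1.22 Å for H7-N7 and 1.39 Å for B4-H4 at the transition state. For the new bond to carbon, the forecast of 1.45 Å for H4-C9 is 0.03 Å longer than the calculated value and counts as a hit. The forecast of 1.15 Å for H7-N7 is 0.07 Å shorter than the calculated value and counts as a hit.

How far has each bond come? A convention is needed here: the charges are IAO charges and the bond orders are of Wiberg's kind, in the IAO basis, at B3LYP-D3(BJ)/def2-SVP. On the hydride side, at the transition state, B4-H4 and H4-C9 are about equally far along. On the proton side, at the transition state, H7-N7 and H7-N8 are about equally far along. Between the two sides, the blind forecast that H4-C9 would be further along than H7-N7 at the transition state stays open: the calculation does not settle it. As for the place between the two ends of the path, this is a central transition state.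

How high is the climb? The convention for energies: unless something else is named, an energy here is an enthalpy at ωB97M-V/def2-TZVP on geometries from B3LYP-D3(BJ)/def2-SVP in the gas phase, and a barrier is counted from the complex of the two partners. The calculation finds a barrier of 16.8 kcal/mol in enthalpy above the complex of the two partners at ωB97M-V/def2-TZVP//B3LYP-D3(BJ)/def2-SVP in the gas phase. Regarding that height, the blind forecast of 22.0 kcal/mol for the barrier in enthalpy above the complex of the two partners at ωB97M-V/def2-TZVP//B3LYP-D3(BJ)/def2-SVP in the gas phase lies 5.2 kcal/mol over the calculated value. The step ends with a reaction energy of -20.7 kcal/mol in enthalpy between the minima at the two ends of the path at ωB97M-V/def2-TZVP//B3LYP-D3(BJ)/def2-SVP in the gas phase.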